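Trust nothing yet; start from the drawing. The reaction as drawn is `O=c1o[cH:3][cH:1][cH:4][cH:8]1.c1cc([CH:2]=[CH2:5])cs1>>O=C1O[C@@H:3]2[CH:1]=[CH:4][C@H:8]1[CH2:5][C@@H:2]2c1ccsc1`. Look first at the ring of `O=c1[cH:8][cH:4][cH:1][cH:3]o1`. C3 carries one hydrogen and the ring oxygen, and that oxygen leads on to the carbonyl carbon of the ester group. C8 also carries one hydrogen and sits directly on the same carbonyl carbon. C1 and C4 stand between C3 and C8, and each bears one hydrogen and nothing else. Now the partner `[CH2:5]=[CH:2]c1ccsc1`. C2 bears the thiophene ring and one hydrogen, and C5 is a bare methylene end. So the two ends of the alkene differ, and the two ends of the ring's carbon chain differ as well, with oxygen beside C3 and the carbonyl carbon beside C8.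

Compare the two sides of the arrow. Two bonds form, C8-C5 and C3-C2, and each joins a ring carbon to an alkene carbon. C5-C2 drops to a single bond. C1-C3 drops to a single bond. C8-C4 drops to a single bond too. C4-C1 rises to a double bond. The ester group stays whole, now as a bridge between C3 and C8, and the thiophene ring is drawn alike on both sides. The drawing stops there: energies and distances lie outside it, and each must come from the calculation.

As drawn, from left to right, this step is a Diels-Alder reaction of a 2-pyrone with an alkene.

Two conventions hold from here on, and every number is to be read by them. Read every energy as electronic energy at B3LYP-D3(BJ)/def2-SVP in the gas phase unless the sentence names something else, and every barrier as measured from the complex of the two partners. By bond order is meant the Wiberg bond order in the IAO basis, by charge the IAO charge.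

Where on the path does the transition state lie? The transition state lies at 47% of the stretch of the path in which the bonds change. What do C8-C5 and C3-C2 measure at that spot? 47% of the way along the stretch of the path in which the bonds change the electronic energy at B3LYP-D3(BJ)/def2-SVP in the gas phase lies 22.9 kcal/mol above the complex of the two partners; C8-C5 measures 2.12 Å (bond order 0.44), C3-C2 measures 2.26 Å (0.35). Is that position to be called early, or late? At the transition state the two forming bonds stand, on average, at 41% of their change in bond order; under 40% counts as early and over 60% as late, so it is central; the per cent of the stretch measures something else, the place on the way.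

How much does the climb to that spot cost? The calculation gives a barrier in electronic energy above the complex of the two partners at B3LYP-D3(BJ)/def2-SVP in the gas phase that comes to 22.9 kcal/mol. Beside it stands a barrier in electronic energy above the complex of the two partners at ωB97M-V/def2-TZVP//B3LYP-D3(BJ)/def2-SVP in the gas phase that comes to 25.6 kcal/mol. The path has a single stage.

What do C8-C5 and C3-C2 measure beyond the transition state? 97% of the way along the stretch of the path in which the bonds change the electronic energy at B3LYP-D3(BJ)/def2-SVP in the gas phase lies 8.5 kcal/mol below the complex of the two partners; C8-C5 measures 1.63 Å (bond order 0.92), C3-C2 measures 1.71 Å (0.88). From the point at 97% of that stretch the energy has 7.5 kcal/mol yet to fall to the minimum at the product end of the path. The step carries a reaction energy of -16.0 kcal/mol in electronic energy between the minima at the two ends of the path at B3LYP-D3(BJ)/def2-SVP in the gas phase. This step's reaction energy is better taken from ωB97M-V/def2-TZVP, which on the same geometries gives -23.0 kcal/mol.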